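`Cl[C:1](=[CH2:3])[CH:2]=[O:6].C1C[CH:9]=[CH:8]1`

Notes to self on the ring in which everything happens. Six atoms make it up: C3, C1, C2 and O6 from `Cl[C:1](=[CH2:3])[CH:2]=[O:6]`, plus C9 and C8 from `C1C[CH:9]=[CH:8]1`. Going round: C3 to C1 to C2 to O6, across to C9, on to C8, and back across to C3. The whole reaction is `Cl[C:1](=[CH2:3])[CH:2]=[O:6].C1C[CH:9]=[CH:8]1>>Cl[C:1]1=[CH:2][O:6][C@@H:9]2CC[C@@H:8]2[CH2:3]1`, and the transition state carries the endo label.

What the drawings say. The chlorine sits on C1, which is doubly bonded to the methylene carbon C3 and singly bonded to the aldehyde carbon C2. C8 and C9 are the two alkene carbons of a four-membered carbocycle. Two bonds form: C3-C8 forms, and O6-C9 forms. The other four ring bonds only change their order. C3-C1 drops to a single bond. C2-O6 drops to a single bond. C8-C9 drops to a single bond. C1-C2 rises to a double bond. The product `Cl[C:1]1=[CH:2][O:6][C@@H:9]2CC[C@@H:8]2[CH2:3]1` keeps the four-membered ring and has a new six-membered ring with one oxygen fused to it along C8-C9.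

Questions to carry along the path. Where does the top of the energy profile lie within the stretch in which the bonds change? How high is it? One new bond joins two carbons, the other joins oxygen to carbon: do they close as a pair or one after the other?

Conventions, stated once. For the energies, what follows is electronic energy at B3LYP-D3(BJ)/def2-SVP in the gas phase wherever nothing else is named, with each barrier counted from the complex of the two partners. For everything about how far a bond has come, the bond orders are of Wiberg's kind, in the IAO basis and the charges are IAO charges.

Location of the top: the transition state comes at 42% of the stretch of the path in which the bonds change. The climb to it comes out as a 17.1 kcal/mol barrier in electronic energy above the complex of the two partners at B3LYP-D3(BJ)/def2-SVP in the gas phase. A single-point energy on the same geometry yields a 22.2 kcal/mol barrier in electronic energy above the complex of the two partners at ωB97M-V/def2-TZVP//B3LYP-D3(BJ)/def2-SVP in the gas phase.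

Now walk toward the product and keep both eyes on the two gaps across the ring, the carbon-carbon one and the oxygen-carbon one. Just past the top, at 51% of the stretch of the path in which the bonds change the electronic energy at B3LYP-D3(BJ)/def2-SVP in the gas phase is 15.3 kcal/mol above the complex of the two partners, with C3-C8 at 1.86 Å (bond order 0.65), O6-C9 at 2.23 Å (0.34). Worth writing both distances side by side in the margin when I redraw this.

Next thing to look at is the product end of the stretch. Are both contacts at ordinary single-bond lengths there, and where does the energy stand relative to the complex? In the computed path, at 97% of that stretch the energy is -18.7 kcal/mol, with C3-C8 at 1.55 Å (bond order 0.97), O6-C9 at 1.63 Å (0.84).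

That leaves the question of sequence for the two new bonds, and the calculation settles it directly: along the path C3-C8 changes before O6-C9.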